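`C[C:5]#[N+:2][S-:1].CS[CH:9]=[CH2:6]`

Two bonds have to be made, C5-C9 and S1-C6, and the whole change stands on our board in one line: `C[C:5]#[N+:2][S-:1].CS[CH:9]=[CH2:6]>>CS[C@H:9]1[C:5](C)=[N:2][S:1][CH2:6]1`. No bond is drawn as breaking outright: C5-N2 goes from a triple bond on the left to a double bond on the right, and C9-C6 drops to a single bond.

As drawn, from left to right, this step is a 1,3-dipolar cycloaddition of a nitrile sulfide to an alkene.

Let us take our time and read the atoms one by one. On the left partner, C5 carries a methyl group and is joined to N2, and N2 is joined to S1. The formal charges are drawn as plus on N2 and minus on S1. On the right partner, C9 carries a methylthio group, and C6 is a methylene end. The sulfur of that methylthio group has none of its bonds on our list of changes. Each partner brings two reacting atoms: C5 and S1 stand at the two ends of the chain through N2, and C9 and C6 are the two atoms of the double bond. The pairing is C5 with C9 and S1 with C6. Walking round the drawn product, we pass C9, C5, N2, S1 and C6, and then we are back at C9. That product is a five-membered ring. The methyl group stays on C5, the methylthio group stays on C9, and the drawn charges are gone on the right.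

Now we follow the path from the reactant end, and from here on we need energies and bond orders. What follows is electronic energy at B3LYP-D3(BJ)/def2-SVP in the gas phase wherever nothing else is named, with each barrier counted from the complex of the two partners. Bond orders are Wiberg bond orders in the IAO basis.

We watch the pairs C5-C9 and S1-C6. At 26% of the stretch of the path in which the bonds change the electronic energy at B3LYP-D3(BJ)/def2-SVP in the gas phase is 13.5 kcal/mol above the complex of the two partners, with C5-C9 at 2.39 Å (bond order 0.16), S1-C6 at 2.76 Å (0.18).

Where does the transition state lie? The transition state lies at 38% of the stretch of the path in which the bonds change.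

How far have the bond changes come there? Judged by how far the bond changes have come, the transition state is early.

How high does it stand? The calculation finds a barrier in electronic energy above the complex of the two partners at B3LYP-D3(BJ)/def2-SVP in the gas phase that comes to 15.1 kcal/mol. Beside it stands a barrier in electronic energy above the complex of the two partners at ωB97M-V/def2-TZVP//B3LYP-D3(BJ)/def2-SVP in the gas phase that comes to 18.2 kcal/mol.

The path runs in one stage.

We go back to the atoms C5, C9, S1 and C6 on the far side of the saddle point. At 96% of the stretch of the path in which the bonds change the electronic energy at B3LYP-D3(BJ)/def2-SVP in the gas phase is 20.9 kcal/mol below the complex of the two partners, with C5-C9 at 1.56 Å (bond order 0.95), S1-C6 at 2.16 Å (0.88).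

The point at 96% of that stretch is not the path's end: its energy stands 13.4 kcal/mol above the minimum at the product end of the path. For the whole step the calculation gives a reaction energy in electronic energy between the minima at the two ends of the path at B3LYP-D3(BJ)/def2-SVP in the gas phase that comes to -34.3 kcal/mol. B3LYP-D3(BJ)/def2-SVP puts this step's reaction energy too high: on the same geometries ωB97M-V/def2-TZVP gives -42.3 kcal/mol.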